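`COC(=O)[C:5](=[CH2:1])[CH2:8][S@@+:4](C)[CH-:9]C(=O)OC`

C1-C9 has to be made and C8-S4 has to be broken in this step: `COC(=O)[C:5](=[CH2:1])[CH2:8][S@@+:4](C)[CH-:9]C(=O)OC>>COC(=O)[C:5]([CH2:1][C@H:9](C(=O)OC)[S:4]C)=[CH2:8]`.

As drawn, from left to right, this step is a [2,3]-sigmatropic rearrangement of an allylic sulfonium or ammonium ylide.

What does the reactant hold at the reacting atoms? In `[CH2:1]=[C:5]([CH2:8][S@@+:4](C)[CH-:9]C(=O)OC)C(=O)OC`, S4 carries a formal positive charge and three carbon neighbours: a methyl group, the methylene carbon C8 and C9. It is a stereocentre as drawn. C9 carries the formal negative charge, one hydrogen and an ester group.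

What stands at the far end of C8? C8 is joined to C5, which bears a second ester group and a double bond to the methylene end C1.

Which drawn bonds change beyond the two named at the start? C1-C5 drops to a single bond, and C5-C8 rises to a double bond.

What is new in the product? The molecule `[CH2:8]=[C:5]([CH2:1][C@@H:9]([S:4]C)C(=O)OC)C(=O)OC` has no formal charges. C8 is now a methylene end on C5, and C1 is a methylene link between C5 and C9. C9 is now a stereocentre bearing C1, S4, the ester group and one hydrogen. S4 is an uncharged sulfur bearing C9 and the methyl group.

The geometries come from B3LYP-D3(BJ)/def2-SVP; the barriers, electronic energies in the gas phase, count from the reactant at its lowest located minimum.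

The barrier of this step: 14.4 kcal/mol at M06-2X/def2-TZVP; 15.5 kcal/mol at ωB97M-V/def2-TZVP; the move, +1.1 kcal/mol.

The moves of 67 steps computed alike in its class have the median +0.9 kcal/mol; between +0.5 kcal/mol and +1.5 kcal/mol fall eight of ten moves: this step lies inside that span.

Take the barrier at M06-2X/def2-TZVP of a next step computed alike and add the median of its class; the barrier at ωB97M-V/def2-TZVP should lie within 0.6 kcal/mol of that: for eight of ten or more of the counted steps the allowance was enough.

Left as it stands, this step's 14.4 kcal/mol at M06-2X/def2-TZVP lies 1.1 kcal/mol from its barrier at ωB97M-V/def2-TZVP; the sum with the median is 15.3 kcal/mol, 0.2 kcal/mol the distance left: within the allowance.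

This step is one of the 67 steps counted.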